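Two bonds have to be made in `Fc1cccc([C:2]#[N+:1][O-:4])c1.CO[C:7]#[CH:5]>>CO[c:7]1[o:4][n:1][c:2](-c2cccc(F)c2)[cH:5]1`: C2-C5 and O4-C7. Reading the left side, C2 carries the fluorophenyl ring and is joined to N1, and N1 is joined to O4. In the other molecule C5 is the end carbon with its hydrogen, and C7 carries the methoxy group. C2-N1 and C5-C7 are drawn as triple bonds on the left and stand in the new ring on the right. That ring is five-membered, made of O4, N1, C2, C5 and C7, with the methoxy group on C7 beside O4 and the fluorophenyl ring on C2 beside N1.

The step drawn here, read from left to right, is a 1,3-dipolar cycloaddition of a nitrile oxide to an alkyne.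

The saddle point and the minima on both sides were optimised at B3LYP-D3(BJ)/def2-SVP, and every other level named here is a single point on those structures. At the saddle point the reacting atoms form a ring of five atoms. Anyone planning this reaction has two questions. How high is the barrier? And how far does that number differ from one level to the next?

Here the level is B3LYP-D3(BJ)/def2-SVP in the gas phase, energies are told in electronic energy and a barrier is measured from the separated molecules, save where something else is named. The calculation starts from a 7.9 kcal/mol barrier at B3LYP-D3(BJ)/def2-SVP in the gas phase, in electronic energy, above the separated molecules. Next to it stands a 13.4 kcal/mol barrier at B3LYP/def2-SVP//B3LYP-D3(BJ)/def2-SVP in the gas phase, in electronic energy, above the separated molecules. A further single point comes to an 8.5 kcal/mol barrier at PBE0-D3(BJ)/def2-SVP//B3LYP-D3(BJ)/def2-SVP in the gas phase, in electronic energy, above the separated molecules. Changing the basis set brings a 10.5 kcal/mol barrier at PBE0-D3(BJ)/def2-TZVP//B3LYP-D3(BJ)/def2-SVP in the gas phase, in electronic energy, above the separated molecules. Another functional yields a 15.5 kcal/mol barrier at M06-2X/def2-TZVP//B3LYP-D3(BJ)/def2-SVP in the gas phase, in electronic energy, above the separated molecules. The remaining entry is a 14.7 kcal/mol barrier at ωB97X-D/def2-TZVP//B3LYP-D3(BJ)/def2-SVP in the gas phase, in electronic energy, above the separated molecules.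

Now the product side, in the same order. The ring product lies at a reaction energy of -91.0 kcal/mol at B3LYP-D3(BJ)/def2-SVP in the gas phase, in electronic energy, between the separate, relaxed molecules of the two sides. Beside that comes a reaction energy of -85.6 kcal/mol at B3LYP/def2-SVP//B3LYP-D3(BJ)/def2-SVP in the gas phase, in electronic energy, between the separate, relaxed molecules of the two sides. The next single point has a reaction energy of -98.8 kcal/mol at PBE0-D3(BJ)/def2-SVP//B3LYP-D3(BJ)/def2-SVP in the gas phase, in electronic energy, between the separate, relaxed molecules of the two sides. Its neighbour has a reaction energy of -94.6 kcal/mol at PBE0-D3(BJ)/def2-TZVP//B3LYP-D3(BJ)/def2-SVP in the gas phase, in electronic energy, between the separate, relaxed molecules of the two sides. Then there is a reaction energy of -90.1 kcal/mol at M06-2X/def2-TZVP//B3LYP-D3(BJ)/def2-SVP in the gas phase, in electronic energy, between the separate, relaxed molecules of the two sides. The remaining entry is a reaction energy of -91.6 kcal/mol at ωB97X-D/def2-TZVP//B3LYP-D3(BJ)/def2-SVP in the gas phase, in electronic energy, between the separate, relaxed molecules of the two sides.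

What separates each barrier from the value at the level of the geometry? As for the dispersion term, at B3LYP-D3(BJ)/def2-SVP, in electronic energy, the D3(BJ) dispersion term lowers the barrier, counted from the separated molecules, by 5.5 kcal/mol. Now the other single points in turn. For the first of them, set against B3LYP-D3(BJ)/def2-SVP, PBE0-D3(BJ)/def2-SVP//B3LYP-D3(BJ)/def2-SVP moves the barrier, counted from the separated molecules, by 0.6 kcal/mol: the two values count as about the same; both barriers are in electronic energy in the gas phase. For the second, set against B3LYP-D3(BJ)/def2-SVP, PBE0-D3(BJ)/def2-TZVP//B3LYP-D3(BJ)/def2-SVP raises the barrier, counted from the separated molecules, by 2.6 kcal/mol; both barriers are in electronic energy in the gas phase. For the third, set against B3LYP-D3(BJ)/def2-SVP, M06-2X/def2-TZVP//B3LYP-D3(BJ)/def2-SVP raises the barrier, counted from the separated molecules, by 7.6 kcal/mol; both barriers are in electronic energy in the gas phase. And for the fourth, set against B3LYP-D3(BJ)/def2-SVP, ωB97X-D/def2-TZVP//B3LYP-D3(BJ)/def2-SVP raises the barrier, counted from the separated molecules, by 6.8 kcal/mol; both barriers are in electronic energy in the gas phase.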